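A: Start from the drawing, `C[C@H:3]([CH:1]=[CH2:4])[O:6][C:5]#[N:7]>>C/[CH:3]=[CH:1]/[CH2:4][N:7]=[C:5]=[O:6]`. C3 carries a methyl group, the oxygen O6 of the cyanate group, and the vinyl unit made of C1 and C4. O6 is bonded to C5, and C5 is triply bonded to N7.

B: Which bonds must change?

A: N7-C4 forms and O6-C3 breaks. C1-C4 drops to a single bond, C5-N7 drops to a double bond, and C3-C1 and C5-O6 rise to double bonds. The reacting atoms form a ring of six atoms at the transition state. The product is `C/C=C/CN=C=O`.

B: What would somebody say about the height of the climb who had only these structures?

A: The forecaster reasoned that the methyl group on C3 weakens the carbon-oxygen bond that has to go. It thought the nitrogen end nucleophilic enough for the new bond at C4 to form readily. The barrier was therefore expected to be moderate and to lie under that of an all-carbon analogue.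

B: And the reaction energy?

A: The forecaster argued that the isocyanate group spreads its bonding better than the cyanate group does. It expected the move of the alkene from the terminal to the internal trans position to add something further. The product should then lie strongly below the reactant.

B: Fix the convention before any number.

A: For everything that comes now, the level is ωB97M-V/def2-TZVP//B3LYP-D3(BJ)/def2-SVP in the gas phase and the energies are given in electronic energy, unless something else is named; a barrier is counted from the reactant at its lowest located minimum. The saddle point stands at a barrier of 17.8 kcal/mol in electronic energy above the reactant at its lowest located minimum at ωB97M-V/def2-TZVP//B3LYP-D3(BJ)/def2-SVP in the gas phase.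

B: Against the blind estimate?

A: The blind forecast of 23.0 kcal/mol for the barrier in electronic energy above the reactant at its lowest located minimum at ωB97M-V/def2-TZVP//B3LYP-D3(BJ)/def2-SVP in the gas phase was 5.2 kcal/mol too high.

B: Is the starting minimum the one on the path?

A: Counting from the path's own end, the calculation has a barrier of 17.8 kcal/mol in electronic energy above the minimum at the reactant end of the path at ωB97M-V/def2-TZVP//B3LYP-D3(BJ)/def2-SVP in the gas phase.

B: Now walk through the kinds of energy.

A: With the vibrational ground level included one obtains a barrier of 16.7 kcal/mol in electronic energy with zero-point energy above the reactant at its lowest located minimum at ωB97M-V/def2-TZVP//B3LYP-D3(BJ)/def2-SVP in the gas phase. The enthalpy of activation is the heat content of the saddle point minus that of the reactant, thermal terms included. Here going from electronic energy to enthalpy at B3LYP-D3(BJ)/def2-SVP in the gas phase lowers the barrier, counted from the reactant at its lowest located minimum, by 1.4 kcal/mol.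

B: And the free energy?

A: The harmonic treatment yields a barrier of 17.7 kcal/mol in free energy (harmonic, 1 atm) above the reactant at its lowest located minimum at ωB97M-V/def2-TZVP//B3LYP-D3(BJ)/def2-SVP in the gas phase. Treating the soft vibrations after Grimme leaves a barrier of 17.2 kcal/mol in free energy (low modes after Grimme, 1 atm) above the reactant at its lowest located minimum at ωB97M-V/def2-TZVP//B3LYP-D3(BJ)/def2-SVP in the gas phase.

B: Does the standard state matter for a single molecule rearranging?

A: The other standard state comes with a barrier of 17.7 kcal/mol in free energy (harmonic, 1 M) above the reactant at its lowest located minimum at ωB97M-V/def2-TZVP//B3LYP-D3(BJ)/def2-SVP in the gas phase.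

B: That leaves the two ends of the step.

A: As to the energy of reaction, the blind forecast of -28.0 kcal/mol for the reaction energy in electronic energy between the separate, relaxed molecules of the two sides at ωB97M-V/def2-TZVP//B3LYP-D3(BJ)/def2-SVP in the gas phase was 3.2 kcal/mol too low.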